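Drawn, with labels on the reacting atoms: `CCn1c[n:7][cH:6]c1>>CCn1c[c-:6][nH:7][cH+]1`. This step is classed by the bonds that change in it: a hydrogen-nitrogen bond forms and a carbon-hydrogen bond breaks; the other members are steps that start from one molecule, taken from two public data sets and computed anew, that share this pattern. For the class it counts which bonds change and which of them share an atom, nothing else in the molecule; no member has more than 9 non-hydrogen atoms.

Notes for myself, read straight off the drawing. The reactant is an imidazole: a five-membered ring of three carbons and two nitrogens, with an ethyl group on one nitrogen. The other nitrogen is N7, and it bears neither a hydrogen nor any group; its ring neighbours are C6 and the carbon between the two nitrogens, which bears one hydrogen. C6 bears H6, and its second ring neighbour is a carbon with one hydrogen of its own, bonded to the ethyl nitrogen. The ethyl nitrogen lies two ring bonds from C6 and two from N7. N7 and C6 are bonded to each other, so H6 passes between ring neighbours: C6-H6 breaks and N7-H6 forms. In the product, C6 has lost H6 and bears a formal negative charge, the carbon between the two nitrogens bears a formal positive charge, and N7 bears the former H6 through its new bond.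

In this class one molecule passes through the saddle point; level, geometries and harmonic frequencies: B3LYP-D3(BJ)/def2-SVP, gas phase; both barriers count from the minimum at the reactant end of the path. To the electronic barrier is added the change in zero-point energy, the energy that a molecule's vibrations keep even at absolute zero. This step's barrier goes from 87.3 kcal/mol in electronic energy to 83.2 kcal/mol with zero-point energy: by -4.1 kcal/mol. Among 197 steps of this class the correction runs from -4.3 kcal/mol to -3.2 kcal/mol in four cases of five, with -3.7 kcal/mol as its median; the step told here lies inside that range. With 3.7 kcal/mol taken off, the electronic barrier met the barrier with zero-point energy within 0.6 kcal/mol in at least four of five counted steps; the same serves for a further step of the class. For this step the median correction gives 83.6 kcal/mol, the computed barrier 83.2 kcal/mol: a gap of 0.4 kcal/mol, inside the margin.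

How often such an estimate holds was counted on some computed cases of the class; for further cases it may hold less often.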